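`FC(F)[c:4]1nc[cH:6][n:7][n:3]1.Brc1ccc(C[C:8]#[CH:2])cc1`

Which bonds have to be made and which broken, among C2, C4, C6, C8, N3 and N7, in `FC(F)[c:4]1nc[cH:6][n:7][n:3]1.Brc1ccc(C[C:8]#[CH:2])cc1>>FC(F)[c:4]1nc[cH:6][c:8](Cc2ccc(Br)cc2)[cH:2]1.[N:7]#[N:3]`?

As drawn, from left to right, this step is a Diels-Alder reaction of a triazine or pyridazine with an alkyne in which dinitrogen leaves in the same kinetic step. From the saddle point the path followed at this level leads down to the aromatic ring and dinitrogen; at the bicyclic adduct's geometry, far below the saddle point, it crosses a nearly flat shelf, falling only a little, without stopping at a minimum: on this path cycloaddition and loss of dinitrogen are one step.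

Which bonds change as drawn? C4-C2 forms and C6-C8 forms, and these are the two new carbon-carbon bonds. C4-N3 breaks and N7-C6 breaks, and these are the two carbon-nitrogen bonds that held N3 and N7 in their ring.

What are the two starting molecules? One is a triazine: a six-membered ring of three nitrogen atoms and three carbon atoms, with a difluoromethyl group as its one substituent. The other is a terminal alkyne, whose triple bond joins C2 and C8. A methylene group links that alkyne to a benzene ring, which carries a bromine atom para to the link.

What stands on the reacting atoms? C4 carries the difluoromethyl group and is bonded to N3 and to the unlabelled ring nitrogen. C6 carries a hydrogen and is bonded to N7. On the alkyne, C2 carries a hydrogen and C8 carries the methylene group.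

What are the two products? One is a pyridine, whose ring runs from C4 through the unlabelled nitrogen and the unlabelled carbon to C6, then to C8, then to C2 and back to C4. The triple bond of the alkyne is now the ring bond C2-C8 of this pyridine. The other product is dinitrogen, made up of N3 and N7 with a triple bond between them.

The two levels differ in how the energy is computed, not in the structures: the geometries are those of B3LYP-D3(BJ)/def2-SVP; the comparison is of electronic energies in the gas phase; each reaction energy is taken between the separate, relaxed molecules of the two sides. At M06-2X/def2-TZVP this step's reaction energy is -103.0 kcal/mol; at ωB97M-V/def2-TZVP it is -104.6 kcal/mol; that is a shift of -1.6 kcal/mol. Over 296 counted steps of this class, the median shift is -1.4 kcal/mol and eight of ten fall between -1.8 kcal/mol and -0.9 kcal/mol; among those counted, this step lies inside that span. For a further step in this class, take 1.4 kcal/mol off its reaction energy at M06-2X/def2-TZVP to estimate the one at ωB97M-V/def2-TZVP, give or take 0.5 kcal/mol, as far as that span reaches from the median; the margin tells how well the one level can stand in for the other in this class, not how accurate either is. Worked on this step, -103.0 kcal/mol less 1.4 kcal/mol makes -104.4 kcal/mol; the calculation at ωB97M-V/def2-TZVP has -104.6 kcal/mol, 0.2 kcal/mol away, inside the margin; the rule aside, 1.6 kcal/mol separates the value at M06-2X/def2-TZVP from the value at ωB97M-V/def2-TZVP.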